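`[H]/[N:2]=[CH:4]/[C:6](C)=[C:1]=C.O=[CH:5]O`

The bonds that change in this case lie in a ring of six reacting atoms: N2, C4, C6, C1, C5 and H5. The first four belong to one partner, `[H]/[N:2]=[CH:4]/[C:6](C)=[C:1]=C`, where the imine nitrogen N2 is doubly bonded to C4, C4 is singly bonded to the methyl-bearing C6, and C6 is doubly bonded to the central allene carbon C1. The other two belong to formic acid, `O=[CH:5]O`, in which the carbonyl carbon C5 carries the hydrogen H5. The product is `C=[C:1]([C:5](=O)O)/[C:6](C)=[CH:4]\[NH2:2]`.

Read from the drawn structures, the bookkeeping is plain. C5-C1 forms, which places the carboxyl group on the former allene centre. N2-H5 forms, and C5-H5 breaks, so the formyl hydrogen ends on nitrogen and the imine becomes a primary amino group. Within the four-atom chain, N2-C4 drops to a single bond, C6-C4 rises to a double bond, and C1-C6 drops to a single bond. The terminal methylene group on C1 keeps its double bond on both sides of the arrow.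

The drawing leaves several things open. Where on the path does the transition state lie? How far has each of the three bonds that form or break come at that point? Do all the changes fall into a single event? How high is the barrier?

Two conventions are needed for what comes next: bond orders are Wiberg bond orders in the IAO basis, and unless something else is named, an energy here is an electronic energy at B3LYP-D3(BJ)/def2-SVP in the gas phase, and a barrier is counted from the complex of the two partners.

At the reactant end of the path the quantities to inspect are the two contacts that will become bonds and the bond of the formyl hydrogen to its carbon: at 1% of the stretch of the path in which the bonds change the electronic energy at B3LYP-D3(BJ)/def2-SVP in the gas phase is 8.9 kcal/mol above the complex of the two partners, with C5-C1 at 2.63 Å (bond order 0.03), N2-H5 at 1.80 Å (0.08), C5-H5 at 1.11 Å (0.82).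

The next matter is the location of the saddle point. In the calculation, the transition state lies at 47% of the stretch of the path in which the bonds change, and judged by how far the bond changes have come, the transition state is central. A point of the path close by displays the ring in that region: at 49% of the stretch of the path in which the bonds change the electronic energy at B3LYP-D3(BJ)/def2-SVP in the gas phase is 31.0 kcal/mol above the complex of the two partners, with C5-C1 at 2.25 Å (bond order 0.28), N2-H5 at 1.21 Å (0.54), C5-H5 at 1.47 Å (0.34).

How do the three bonds compare at the saddle point itself? For the hydrogen and its two neighbours, at the transition state, N2-H5 and C5-H5 are about equally far along. For the carbon-carbon bond against the hydrogen shift, at the transition state, N2-H5 is further along than C5-C1, and C5-H5 is further along than C5-C1 at the transition state. The midpoints of the individual changes are also available: N2-H5 reaches half of its change at 46% of the stretch of the path in which the bonds change, and C5-H5 reaches half of its change at 46% of that stretch. For the remaining bond, C5-C1 reaches half of its change at 65% of that stretch. On the question of a single event, along the path the bonds change in one stage.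

The height of the path is a barrier in electronic energy above the complex of the two partners at B3LYP-D3(BJ)/def2-SVP in the gas phase that comes to 31.3 kcal/mol. A single-point evaluation on the same geometries yields a barrier in electronic energy above the complex of the two partners at ωB97M-V/def2-TZVP//B3LYP-D3(BJ)/def2-SVP in the gas phase that comes to 36.8 kcal/mol.

What remains is the product end, where the carbon-carbon distance and the position of H5 between N2 and C5 are the things to check: at 99% of the stretch of the path in which the bonds change the electronic energy at B3LYP-D3(BJ)/def2-SVP in the gas phase is 6.9 kcal/mol below the complex of the two partners, with C5-C1 at 1.81 Å (bond order 0.80), N2-H5 at 1.02 Å (0.88), C5-H5 at 2.13 Å (0.02).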